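We begin at the reactant end of the path, with the whole step written out on the board: `CCOC(=O)c1cnc[c:9]([N:8]=[N+:6]=[N-:7])[n:3]1>>CCOC(=O)c1cnc[c:9]2[n:8][n:6][n:7][n:3]12`.

As drawn, from left to right, this step is an azide-tetrazole ring closure.

Let us read the left side slowly. There is a six-membered ring with two ring nitrogens, and one of those two is N3. N3 has two neighbours in the ring: C9 and the ring carbon that bears the ethyl ester group. C9 in turn carries the azide group, a chain of three nitrogens. N8 is the atom bonded to C9, N6 stands in the middle with a formal positive charge, and N7 is the terminal atom with a formal negative charge.

Now the right side. The ester group and the six-membered ring are still there, and a second ring has appeared. Its five atoms are C9, N8, N6, N7 and N3, and it shares C9 and N3 with the six-membered ring. The formal charges on N6 and N7 are gone from the drawing. N3 now has three neighbours, and N7 is the new one. So the drawing asks for one new bond, N3-N7, and it marks none as broken.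

Two things go on the board ahead of any number. For all that comes, unless the sentence names something else, read every energy as electronic energy at B3LYP-D3(BJ)/def2-SVP in the gas phase and every barrier as measured from the minimum at the reactant end of the path. Likewise, by bond order is meant the Wiberg bond order in the IAO basis, by charge the IAO charge.

The atoms to watch along the path are N3 and N7. Once 25% of the stretch of the path in which the bonds change lies behind, the electronic energy at B3LYP-D3(BJ)/def2-SVP in the gas phase has come to 19.3 kcal/mol above the minimum at the reactant end of the path; N3-N7 measures 2.20 Å (bond order 0.23).

Where does the transition state lie? The transition state comes at 52% of the stretch of the path in which the bonds change.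

How high does the path go? The calculation gives a 21.7 kcal/mol barrier above the minimum at the reactant end of the path, in electronic energy at B3LYP-D3(BJ)/def2-SVP in the gas phase. Beside that figure we write a 21.0 kcal/mol barrier above the minimum at the reactant end of the path, in electronic energy at ωB97M-V/def2-TZVP//B3LYP-D3(BJ)/def2-SVP in the gas phase.

How far has the bond change come at that saddle point? Judged by how far the bond change has come at the transition state, 39% (under 40% early, over 60% late), the transition state is early; the per cent of the stretch says where it lies on the way, which is another measure.

And at which point of the stretch does N3-N7 reach the middle of its change? N3-N7 has made half of its change by 61% of the stretch of the path in which the bonds change.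

On the product side of the saddle point we look once more at N3 and N7. Once 99% of the stretch of the path in which the bonds change lies behind, the electronic energy at B3LYP-D3(BJ)/def2-SVP in the gas phase has come to 8.6 kcal/mol above the minimum at the reactant end of the path; N3-N7 measures 1.42 Å (bond order 1.14).

The path goes on beyond the point at 99% of that stretch: the energy there is still 3.1 kcal/mol above the minimum at the product end of the path. For the step as drawn, we note a reaction energy of 5.5 kcal/mol between the minima at the two ends of the path, in electronic energy at B3LYP-D3(BJ)/def2-SVP in the gas phase.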